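`COC(=O)[C:9]([CH2:2][CH2:5][C:4](Cl)=[CH2:1])=[CH2:3]`

Two substituents sit on the reacting atoms of this chain: an ester group on C9 and a chlorine atom on C4. Each of those carbons carries a double bond to a methylene end, C9 to C3 and C4 to C1. Two methylene groups link them, C2 on C9 and C5 on C4.

What changes between the two sides of `COC(=O)[C:9]([CH2:2][CH2:5][C:4](Cl)=[CH2:1])=[CH2:3]>>COC(=O)[C:9](=[CH2:2])[CH2:3][CH2:1][C:4](Cl)=[CH2:5]`? C1-C3 forms and C5-C2 breaks. C4-C5 rises to a double bond, C2-C9 rises to a double bond, C1-C4 drops to a single bond and C9-C3 drops to a single bond. The ester group stays on C9 and the chlorine atom stays on C4.

The step drawn here, read from left to right, is a Cope rearrangement. The molecules on the two sides of this step are the same, though atoms have changed places: the step is degenerate.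

What shape do the reacting atoms take at the top of the path? At the saddle point they form a ring of six atoms, and that ring is a chair: the six lie roughly as in the chair form of cyclohexane. This saddle point and the minima on both sides were optimised at B3LYP-D3(BJ)/def2-SVP, and each further level here is a single point on those geometries.

How high is the barrier, and what is the energy between the two sides? The level is B3LYP-D3(BJ)/def2-SVP in the gas phase, the energies are given in electronic energy and a barrier is counted from the reactant at its lowest located minimum, unless something else is named. The calculation finds a barrier that comes to 25.5 kcal/mol in electronic energy above the reactant at its lowest located minimum at B3LYP-D3(BJ)/def2-SVP in the gas phase. Beside it stands a -0.6 kcal/mol reaction energy in electronic energy between the reactant and the product, each at its lowest located minimum at B3LYP-D3(BJ)/def2-SVP in the gas phase.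

What part of that barrier belongs to the dispersion term? At B3LYP-D3(BJ)/def2-SVP, in electronic energy, the D3(BJ) dispersion term lowers the barrier, counted from the reactant at its lowest located minimum, by 1.3 kcal/mol. With the term left out, those geometries bring a barrier that comes to 26.8 kcal/mol in electronic energy above the reactant at its lowest located minimum at B3LYP/def2-SVP//B3LYP-D3(BJ)/def2-SVP in the gas phase. Alongside it comes a -0.6 kcal/mol reaction energy in electronic energy between the reactant and the product, each at its lowest located minimum at B3LYP/def2-SVP//B3LYP-D3(BJ)/def2-SVP in the gas phase.

How far does the number move with the basis set? A change of basis set, with the dispersion term kept, brings a barrier that comes to 26.4 kcal/mol in electronic energy above the reactant at its lowest located minimum at B3LYP-D3(BJ)/def2-TZVP//B3LYP-D3(BJ)/def2-SVP in the gas phase. On the same geometries there is a -0.9 kcal/mol reaction energy in electronic energy between the reactant and the product, each at its lowest located minimum at B3LYP-D3(BJ)/def2-TZVP//B3LYP-D3(BJ)/def2-SVP in the gas phase. Going from B3LYP-D3(BJ)/def2-SVP to B3LYP-D3(BJ)/def2-TZVP//B3LYP-D3(BJ)/def2-SVP, in electronic energy in the gas phase, moves the barrier, counted from the reactant at its lowest located minimum, by 0.9 kcal/mol: the two values count as about the same.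

The next basis set, on those geometries, brings a barrier that comes to 25.7 kcal/mol in electronic energy above the reactant at its lowest located minimum at B3LYP/6-31G(d)//B3LYP-D3(BJ)/def2-SVP in the gas phase. Its energy between the two sides is a -0.6 kcal/mol reaction energy in electronic energy between the reactant and the product, each at its lowest located minimum at B3LYP/6-31G(d)//B3LYP-D3(BJ)/def2-SVP in the gas phase. Going from B3LYP-D3(BJ)/def2-SVP to B3LYP/6-31G(d)//B3LYP-D3(BJ)/def2-SVP, in electronic energy in the gas phase, moves the barrier, counted from the reactant at its lowest located minimum, by 0.2 kcal/mol: the two values count as about the same.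

What remains are two levels with other functionals. The first of them has a barrier that comes to 28.3 kcal/mol in electronic energy above the reactant at its lowest located minimum at M06-2X/6-311+G(d,p)//B3LYP-D3(BJ)/def2-SVP in the gas phase. With it goes a -1.0 kcal/mol reaction energy in electronic energy between the reactant and the product, each at its lowest located minimum at M06-2X/6-311+G(d,p)//B3LYP-D3(BJ)/def2-SVP in the gas phase. Going from B3LYP-D3(BJ)/def2-SVP to M06-2X/6-311+G(d,p)//B3LYP-D3(BJ)/def2-SVP, in electronic energy in the gas phase, raises the barrier, counted from the reactant at its lowest located minimum, by 2.8 kcal/mol.

The second of them has a barrier that comes to 29.1 kcal/mol in electronic energy above the reactant at its lowest located minimum at ωB97X-D/def2-SVP//B3LYP-D3(BJ)/def2-SVP in the gas phase. With it goes a -0.5 kcal/mol reaction energy in electronic energy between the reactant and the product, each at its lowest located minimum at ωB97X-D/def2-SVP//B3LYP-D3(BJ)/def2-SVP in the gas phase. Going from B3LYP-D3(BJ)/def2-SVP to ωB97X-D/def2-SVP//B3LYP-D3(BJ)/def2-SVP, in electronic energy in the gas phase, raises the barrier, counted from the reactant at its lowest located minimum, by 3.6 kcal/mol.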